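`[CH:7]#[N+:4][CH2-:1].N#CC[CH:9]=[CH2:3]`

Right, what stays the same? The partner `[CH:7]#[N+:4][CH2-:1]` is common to both reactions, a chain running C7, N4, C1. The other molecule always brings a double bond between C3 and C9, and C3 is a bare methylene end. I write out both reactions: `[CH:7]#[N+:4][CH2-:1].N#CC[CH:9]=[CH2:3]>>N#CC[C@@H:9]1[CH2:1][N:4]=[CH:7][CH2:3]1` and `[CH:7]#[N+:4][CH2-:1].COB(OC)[CH:9]=[CH2:3]>>COB(OC)[C@@H:9]1[CH2:1][N:4]=[CH:7][CH2:3]1`. Two bonds form in each, C7-C3 and C1-C9. C3-C9 drops to a single bond, and N4-C7 drops from a triple to a double bond. The product holds a five-membered ring.

Now the one change. It is the group on C9: cyanomethyl in one member, dimethoxyboryl in the other. C9 is a reacting atom, and the group sits right on it. C1-C9 is a new bond at that very atom. So I have three questions. How high is each barrier? Which of the two new bonds responds to the swap? What happens to the charges on C3 and C9?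

Energies come next, and I fix the convention: unless something else is named, barriers are counted from the separated molecules and given in electronic energy, in the gas phase, at ωB97M-V/def2-TZVP//B3LYP-D3(BJ)/def2-SVP. In the calculation, going from the cyanomethyl member to the dimethoxyboryl member lowers the barrier in electronic energy above the separated molecules at ωB97M-V/def2-TZVP//B3LYP-D3(BJ)/def2-SVP in the gas phase by 4.7 kcal/mol, from 5.9 kcal/mol to 1.2 kcal/mol. Beside that I set a second pair of barriers. The barrier in electronic energy above the separated molecules at B3LYP-D3(BJ)/def2-SVP in the gas phase for the cyanomethyl member, 3.2 kcal/mol, is higher than that for the dimethoxyboryl member, -1.4 kcal/mol.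

Now I go to the transition states. Bond orders are Wiberg bond orders in the IAO basis and charges are IAO charges, at B3LYP-D3(BJ)/def2-SVP. The transition state is early in both members. The group stands on C9. I start with the new bond there. C1-C9 at the transition state of the cyanomethyl member, 2.53 Å, is shorter than that bond at the transition state of the dimethoxyboryl member, 2.68 Å. Next comes the new bond at the bare end, along with the two end atoms of the partner. The two members are about the same in the C7-C3 distance, the charge on C7 and the charge on C1, all at the transition state. Now I set the two new bonds against each other inside each member. C7-C3 at the transition state of the cyanomethyl member, 2.35 Å, is shorter than C1-C9, 2.53 Å, and at the transition state of the cyanomethyl member, C7-C3 and C1-C9 are about equally far along. I turn to the other member. C7-C3 at the transition state of the dimethoxyboryl member, 2.34 Å, is shorter than C1-C9, 2.68 Å.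

Where does each step end? The reaction energy in electronic energy between the separate, relaxed molecules of the two sides at ωB97M-V/def2-TZVP//B3LYP-D3(BJ)/def2-SVP in the gas phase for the dimethoxyboryl member, -75.3 kcal/mol, is higher than that for the cyanomethyl member, -76.9 kcal/mol.

That leaves the charges. I begin at C9, the atom with the group. The charge on C9 at the transition state of the cyanomethyl member, -0.18 e, is more positive than that at the transition state of the dimethoxyboryl member, -0.33 e. I move to C3, the bare end. The charge on C3 at the transition state of the dimethoxyboryl member, -0.23 e, is more positive than that at the transition state of the cyanomethyl member, -0.29 e. Does the charge on C3 go along with the barrier here? In this pair the lower barrier in electronic energy above the separated molecules at ωB97M-V/def2-TZVP//B3LYP-D3(BJ)/def2-SVP in the gas phase goes with the less negative charge on C3 at the transition state.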